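The structures come before any number: `C[C:3](C)=[S+:8][O-:1].c1cc([C:2]#[CH:5])ccn1>>C[C:3]1(C)[S:8][O:1][C:2](c2ccncc2)=[CH:5]1`. On the left, two methyl groups sit on C3, the carbon doubly bonded to S8, and S8 carries O1, with a formal positive charge on sulfur and a formal negative charge on oxygen. On the alkyne, C2 carries the pyridine ring, attached at the position across from its nitrogen, and C5 carries a hydrogen. As drawn, from left to right, this step is a 1,3-dipolar cycloaddition of a sulfine (a thiocarbonyl oxide) to an alkyne. The drawing also says what has to change: C3-C5 forms, O1-C2 forms, C2-C5 drops from a triple to a double bond, and C3-S8 drops to a single bond. The product ring holds five atoms.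

How high is the climb to the saddle point of this step? Which energy is meant when someone says "the barrier"? And from which zero is it counted, when two molecules have to meet? A quoted number needs its terms: unless something else is named, an energy here is an electronic energy at ωB97M-V/def2-TZVP on geometries from B3LYP-D3(BJ)/def2-SVP in the gas phase, and a barrier is counted from the separated molecules. On those terms the calculation gives a barrier in electronic energy above the separated molecules at ωB97M-V/def2-TZVP//B3LYP-D3(BJ)/def2-SVP in the gas phase that comes to 23.1 kcal/mol.

Is that bare number enough? What does zero-point energy do to it? The step has a barrier in electronic energy with zero-point energy above the separated molecules at ωB97M-V/def2-TZVP//B3LYP-D3(BJ)/def2-SVP in the gas phase that comes to 23.8 kcal/mol. And with enthalpy? Here the saddle point stands at a barrier in enthalpy above the separated molecules at ωB97M-V/def2-TZVP//B3LYP-D3(BJ)/def2-SVP in the gas phase that comes to 23.5 kcal/mol.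

Free energy comes next, and it needs two further choices named: the treatment of the low modes and the standard state. Its plain form is a barrier in free energy (harmonic, 1 atm) above the separated molecules at ωB97M-V/def2-TZVP//B3LYP-D3(BJ)/def2-SVP in the gas phase that comes to 35.7 kcal/mol. The treatment after Grimme gives a barrier in free energy (low modes after Grimme, 1 atm) above the separated molecules at ωB97M-V/def2-TZVP//B3LYP-D3(BJ)/def2-SVP in the gas phase that comes to 37.0 kcal/mol. The standard state of a free energy for dissolved molecules is the reference concentration at which each species is taken to stand, a fixed amount per volume in place of a fixed gas pressure. What happens on that reference? The harmonic treatment yields a barrier in free energy (harmonic, 1 M) above the separated molecules at ωB97M-V/def2-TZVP//B3LYP-D3(BJ)/def2-SVP in the gas phase that comes to 33.9 kcal/mol. The treatment after Grimme yields a barrier in free energy (low modes after Grimme, 1 M) above the separated molecules at ωB97M-V/def2-TZVP//B3LYP-D3(BJ)/def2-SVP in the gas phase that comes to 35.1 kcal/mol.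

Every barrier so far starts from the separated molecules. But the two partners also form a complex at the reactant end of the path, and that minimum is a starting point of its own. The calculation has a barrier in electronic energy above the complex of the two partners at ωB97M-V/def2-TZVP//B3LYP-D3(BJ)/def2-SVP in the gas phase that comes to 29.6 kcal/mol. The free energy from that zero is a barrier in free energy (harmonic, 1 M) above the complex of the two partners at ωB97M-V/def2-TZVP//B3LYP-D3(BJ)/def2-SVP in the gas phase that comes to 31.4 kcal/mol. How far apart do the two zeros lie? Counted from the complex of the two partners the barrier in electronic energy at B3LYP-D3(BJ)/def2-SVP in the gas phase is 9.2 kcal/mol higher than counted from the separated molecules. One caution: in a basis of this size each partner borrows the other's basis functions once the two are close, which lowers the complex and the transition state by a few kcal/mol against the separated molecules (basis-set superposition).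

Where does the step lead? This path ends with a reaction energy of -51.1 kcal/mol in electronic energy between the minima at the two ends of the path at B3LYP-D3(BJ)/def2-SVP in the gas phase. The ring closure shows a reaction energy of -42.6 kcal/mol in electronic energy between the minima at the two ends of the path at ωB97M-V/def2-TZVP//B3LYP-D3(BJ)/def2-SVP in the gas phase.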